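What has to be made and broken to get from these two molecules to the ring in `FC(F)(F)[C:9]#[N+:5][S-:3].FC(F)(F)[N:7]=[CH2:6]>>FC(F)(F)[C:9]1=[N:5][S:3][N:7](C(F)(F)F)[CH2:6]1`?

Two new bonds have to be made, C9-C6 and S3-N7, and two multiple bonds, C9-N5 and C6-N7, have to give up one bond each while their atoms stay joined.

The step drawn here, read from left to right, is a 1,3-dipolar cycloaddition of a nitrile sulfide to an imine.

This way round is one of two ways in which these two partners could add; calculation alone does not settle which way such partners take in an experiment.

Take the molecules one at a time. The left-hand molecule is the nitrile sulfide, a chain of three atoms running C9, N5, S3. C9-N5 is drawn as a triple bond, N5 carries a formal positive charge, and S3, at the end of the chain, carries a formal negative charge. A trifluoromethyl group stands on C9. The other molecule is the imine, with C6-N7 drawn as a double bond. C6 is a methylene end, and N7 bears another trifluoromethyl group. The new bonds tie both ends of the chain to the two imine atoms: C9 joins C6, and S3 joins N7. The product side holds one molecule, a five-membered ring of C9, N5, S3, N7 and C6. C9-N5 is drawn as a double bond in that ring, and C6-N7 drops to a single bond. The formal charges on N5 and S3 are gone, and the ring is neutral as drawn.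

The class is one in which two molecules become one; energies, geometries and harmonic frequencies alike come from B3LYP-D3(BJ)/def2-SVP, gas phase; each reaction energy is the difference between the separate, relaxed molecules of the two sides: what the product side has, less what the reactant side has.

The correction of this step is +3.2 kcal/mol: its reaction energy is -40.0 kcal/mol in electronic energy and -36.8 kcal/mol with zero-point energy.

Zero-point energy is what vibrations hold even at absolute zero; one molecule made from two has more vibrations than the two had together.

Over 22,029 computed steps of every class in which two molecules become one (up to 28 non-hydrogen atoms), the corrections have their median at +4.5 kcal/mol; +3.4 kcal/mol to +5.6 kcal/mol holds four in five; so a step of no known class is estimated by its electronic reaction energy plus 4.5 kcal/mol, with 1.1 kcal/mol as the margin. That margin comes from the classes counted, most of them cycloadditions, and holds less often outside them.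

In this one class 69 steps are counted: median correction +3.9 kcal/mol, four fifths of them between +3.4 kcal/mol and +4.7 kcal/mol; this step's own correction lies under that range.

The finer rule puts the reaction energy with zero-point energy of a further step of the class at its electronic reaction energy plus 3.9 kcal/mol, margin 0.8 kcal/mol (how far that range reaches from its median); it is the correction's spread that the margin measures: how accurate the reaction energy is at this level is another matter.

For this step the count of molecules alone leads to -35.5 kcal/mol, the calculation to -36.8 kcal/mol: a gap of 1.3 kcal/mol, outside the count's margin of 1.1 kcal/mol.

By the class's rule the estimate is -40.0 kcal/mol plus 3.9 kcal/mol, or -36.1 kcal/mol: a gap of 0.7 kcal/mol to the computed -36.8 kcal/mol, inside that rule's margin of 0.8 kcal/mol; here the class's rule comes nearer; a step beyond the end of the class's range that lies nearer the median can still lie inside the class's margin, which is that range's longer side. B3LYP-D3(BJ)/def2-SVP puts this step's electronic reaction energy too high: on the same geometries ωB97M-V/def2-TZVP gives -50.1 kcal/mol.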